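`O=[N+]([O-])c1cccc([N:7]=[N+:9]=[N-:1])c1.N#CC[CH:4]=[CH2:3]`

The ring to watch has five atoms: N7, N9 and N1 of the azide, C3 and C4 of the alkene. The reaction as drawn is `O=[N+]([O-])c1cccc([N:7]=[N+:9]=[N-:1])c1.N#CC[CH:4]=[CH2:3]>>N#CC[C@H:4]1[N:7](c2cccc([N+](=O)[O-])c2)[N:9]=[N:1][CH2:3]1`. N7 carries the nitrophenyl ring and C4 carries the cyanomethyl side chain, while C3 is the bare methylene end. Two bonds form, N7-C4 and N1-C3. C4-C3 drops to a single bond, and N7-N9 drops to a single bond too. The product is a five-membered ring with the three nitrogens in a row. As drawn, from left to right, this step is a 1,3-dipolar cycloaddition of an azide to an alkene.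

How high is the barrier of this step? Once that number stands, how far does it move when the kind of energy changes, when the method changes, and when the molecules stop sitting in empty space?

One convention comes first: what follows is electronic energy at ωB97M-V/def2-TZVP on geometries from B3LYP-D3(BJ)/def2-SVP in the gas phase, with each barrier counted from the separated molecules, wherever nothing else is named. On that basis the calculation gives a barrier of 17.7 kcal/mol at ωB97M-V/def2-TZVP//B3LYP-D3(BJ)/def2-SVP in the gas phase, in electronic energy, above the separated molecules.

Now I go through the kinds of energy in turn. With zero-point energy counted in, the step shows a barrier of 18.8 kcal/mol at ωB97M-V/def2-TZVP//B3LYP-D3(BJ)/def2-SVP in the gas phase, in electronic energy with zero-point energy, above the separated molecules. Enthalpy is next, with a barrier of 18.3 kcal/mol at ωB97M-V/def2-TZVP//B3LYP-D3(BJ)/def2-SVP in the gas phase, in enthalpy, above the separated molecules. Free energy comes after that, and here the step has a barrier of 31.6 kcal/mol at ωB97M-V/def2-TZVP//B3LYP-D3(BJ)/def2-SVP in the gas phase, in free energy (harmonic, 1 atm), above the separated molecules. A separate treatment of the low modes brings a barrier of 32.8 kcal/mol at ωB97M-V/def2-TZVP//B3LYP-D3(BJ)/def2-SVP in the gas phase, in free energy (low modes after Grimme, 1 atm), above the separated molecules.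

The standard state of a free energy for dissolved molecules is the agreed concentration at which each species is taken to stand. On that footing the harmonic treatment gives a barrier of 29.7 kcal/mol at ωB97M-V/def2-TZVP//B3LYP-D3(BJ)/def2-SVP in the gas phase, in free energy (harmonic, 1 M), above the separated molecules. The low-mode treatment on the same footing gives a barrier of 30.9 kcal/mol at ωB97M-V/def2-TZVP//B3LYP-D3(BJ)/def2-SVP in the gas phase, in free energy (low modes after Grimme, 1 M), above the separated molecules.

Next, keep the geometries as they are and change the method. On the geometries optimised at B3LYP-D3(BJ)/def2-SVP, the saddle point's and those of the minima on both sides, the barrier in electronic energy above the separated molecules in the gas phase comes to 11.3 kcal/mol at B3LYP-D3(BJ)/def2-SVP, 15.1 kcal/mol at B3LYP-D3(BJ)/def2-TZVP, 11.3 kcal/mol at PBE0-D3(BJ)/def2-SVP and 17.7 kcal/mol at ωB97M-V/def2-TZVP. Each of the other levels can then be held against the one that made the geometries. In the first comparison, set against B3LYP-D3(BJ)/def2-SVP, B3LYP-D3(BJ)/def2-TZVP//B3LYP-D3(BJ)/def2-SVP raises the barrier, counted from the separated molecules, by 3.8 kcal/mol; both barriers are in electronic energy in the gas phase. In the second comparison, set against B3LYP-D3(BJ)/def2-SVP, PBE0-D3(BJ)/def2-SVP//B3LYP-D3(BJ)/def2-SVP moves the barrier, counted from the separated molecules, by 0.0 kcal/mol: the two values count as about the same; both barriers are in electronic energy in the gas phase.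

What happens to the barrier when a continuum replaces the empty space around the molecules? For the polar nitrile solvent there are two models to read. With the first, going from the gas phase to a conductor-like polarizable continuum model of acetonitrile at B3LYP-D3(BJ)/def2-SVP, in electronic energy, raises the barrier, counted from the separated molecules, by 1.4 kcal/mol. With the second, going from the gas phase to the SMD (solvation model based on density) continuum model of acetonitrile at B3LYP-D3(BJ)/def2-SVP, in electronic energy, moves the barrier, counted from the separated molecules, by 0.0 kcal/mol: the two values count as about the same. The aromatic solvent also comes with two models. In one case, going from the gas phase to a conductor-like polarizable continuum model of toluene at B3LYP-D3(BJ)/def2-SVP, in electronic energy, moves the barrier, counted from the separated molecules, by 0.8 kcal/mol: the two values count as about the same. In the other, going from the gas phase to the SMD (solvation model based on density) continuum model of toluene at B3LYP-D3(BJ)/def2-SVP, in electronic energy, moves the barrier, counted from the separated molecules, by 0.1 kcal/mol: the two values count as about the same.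

Where does the step lead? The ring closes to `N#CC[C@@H]1CN=NN1c1cccc([N+](=O)[O-])c1`. The closure has a -21.3 kcal/mol reaction energy at B3LYP-D3(BJ)/def2-SVP in the gas phase, in electronic energy, between the minima at the two ends of the path. The step has a -24.7 kcal/mol reaction energy at ωB97M-V/def2-TZVP//B3LYP-D3(BJ)/def2-SVP in the gas phase, in electronic energy, between the minima at the two ends of the path.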